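In `C[C@@:5]12[N:10]=[N:9][C@@H:6](C(C3CC3)=[CH:1]1)[N:7]=[N:2]2>>C[c:5]1[n:10][n:9][cH:6]c(C2CC2)[cH:1]1.[N:7]#[N:2]`, a methyl group sits on the bridgehead carbon C5 and a hydrogen on the bridgehead carbon C6, while a cyclopropyl group sits on the alkene carbon that lies between C6 and C1, and C1 carries a hydrogen. As drawn, from left to right, this step is a retro-Diels-Alder loss of dinitrogen from the bicyclic adduct of an azine and an alkyne. The reactant `C[C@:5]12[CH:1]=C(C3CC3)[C@H:6]([N:9]=[N:10]1)[N:7]=[N:2]2` is a bicyclic molecule in which three two-atom bridges join C5 and C6: the bridge of N9 and N10, the bridge of N2 and N7, and a carbon bridge that ends in C1. The product side holds two molecules. One is `C[c:5]1[cH:1]c(C2CC2)[cH:6][n:9][n:10]1`, a pyridazine with a six-membered ring. The other is dinitrogen, `[N:7]#[N:2]`, made up of N2 and N7. Two bonds break: C5-N2 and N7-C6, each a single bond from a bridgehead carbon to nitrogen. The drawing shows no new bond between atoms that were unbonded in the reactant. The bridge of N2 and N7 leaves as a whole, and the other two bridges, with C5 and C6, make up the six-membered ring. N2-N7, a double bond in the reactant, is a triple bond in the product. C5-N10, C5-C1 and C6-N9, single bonds in the reactant, gain double-bond character in the ring. N9-N10, a double bond in the reactant, is drawn in the product as a ring bond. In this class one molecule becomes two; a reaction energy here is the product side's energy less the reactant side's, taken between the separate, relaxed molecules of the two sides; the level is B3LYP-D3(BJ)/def2-SVP in the gas phase, for geometries and harmonic frequencies too; each species counts as an ideal gas at 1 atm, 298.15 K. A correction of -14.0 kcal/mol leads from this step's reaction energy of -59.5 kcal/mol in electronic energy to -73.5 kcal/mol in free energy. One molecule ends as two, so vibration has turned into free motion: the entropy term alone comes to -13.1 kcal/mol; the remaining -0.9 kcal/mol of the correction comes from zero-point energy and thermal enthalpy. Over all 8,144 computed steps in which one molecule becomes two, whatever their class, none larger than 24 non-hydrogen atoms, the corrections have their median at -15.1 kcal/mol; -17.1 kcal/mol to -13.3 kcal/mol holds four in five; without a class to go by, the estimate is the electronic reaction energy less 15.1 kcal/mol, give or take 2.0 kcal/mol. The margin is too narrow for some kinds of splitting, though, which take off about 18 kcal/mol. For the 44 steps counted in this class alone the correction has a median of -13.4 kcal/mol and spans -14.2 kcal/mol to -13.1 kcal/mol in four cases of five; the step told here stands inside that range. The finer rule puts the reaction energy in free energy of a further step of the class at its electronic reaction energy less 13.4 kcal/mol, margin 0.8 kcal/mol, as far as that range reaches from the median; neither margin says how accurate a reaction energy is at this level: each measures the spread of the correction. This step by the coarser rule: -74.6 kcal/mol, against -73.5 kcal/mol from the calculation, a gap of 1.1 kcal/mol, inside that rule's margin of 2.0 kcal/mol. With the class known, -59.5 kcal/mol less 13.4 kcal/mol comes to -72.9 kcal/mol, which leaves 0.6 kcal/mol to the computed -73.5 kcal/mol, inside the class's margin of 0.8 kcal/mol; on this step the class's rule is the closer of the two.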